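Which bonds, between which labelled atoms, have to be made and broken in `CO[C@H]1C[C@@H:5]2[C:1](=O)[O:9][C@H:3]1[CH:7]=[CH:8]2>>O=[C:1]=[O:9].CO[C@H]1C[CH:5]=[CH:8][CH:7]=[CH:3]1`?

The step drawn here, read from left to right, is a retro-Diels-Alder loss of carbon dioxide from the bicyclic adduct of a 2-pyrone and an alkene.

C5-C1 and C3-O9 are the two bonds that break. Look at the reactant: C5 and C3 are bridgeheads, joined by three bridges of two atoms each. One bridge is C1 and O9, the second is C8 and C7 with a double bond between them, and the third is a methylene group and a carbon bearing a methoxy group. C1 is a carbonyl carbon, with a double bond to its own oxygen and a single bond to O9. C5 carries one hydrogen and is bonded to the methylene group. C3 carries one hydrogen and is bonded to the methoxy-bearing carbon. Once C5-C1 and C3-O9 are broken, C1 departs with its two oxygens as carbon dioxide, and O9-C1 rises to a double bond. In the six-membered carbon ring that remains, C5-C8 rises to a double bond, C7-C3 rises to a double bond, and C8-C7 drops to a single bond.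

One level serves throughout, B3LYP-D3(BJ)/def2-SVP, and the energies are electronic; the geometries are those optimised in the gas phase, and a solvent model enters by single-point energies on them; the zero of every barrier is the reactant at its lowest located minimum. For this step a barrier of 30.6 kcal/mol in a conductor-like polarizable continuum model of acetonitrile stands beside one of 30.9 kcal/mol in the SMD (solvation model based on density) continuum model of acetonitrile: the change of model shifts the barrier by +0.3 kcal/mol. Among the steps counted for the class, 400 in all, the same change of model shifts the barrier by +0.3 kcal/mol in the median, and by +0.1 kcal/mol to +0.4 kcal/mol in eight of ten; this step is one of the counted; it lies within that span. Where a further step of this class comes in, to get the barrier in the SMD model of acetonitrile, add 0.3 kcal/mol to the one in the conductor-like model of acetonitrile, the margin being 0.2 kcal/mol (so far does the span reach from its median); what the margin covers is the shift's spread among the counted steps, not a model's error; more than half of the median shift is margin here (0.2 kcal/mol of 0.3 kcal/mol): the direction carries to a further step, the size much less so. For the step at hand, 30.6 kcal/mol plus 0.3 kcal/mol gives 30.9 kcal/mol, the very value computed in the SMD model of acetonitrile, to the tenth; the barrier in the conductor-like model of acetonitrile, left as it is, lies 0.3 kcal/mol from the value computed in the SMD model of acetonitrile.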